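`C/[N:5]=[N+:7](\C)[N-:2]C(=O)CC#N.Br[C:6]#[CH:8]`

Student: What actually happens, bond by bond, when these two molecules join into a ring?

Tutor: Begin with the ring of five atoms in which the bonds change: N5, N7 and N2 come from one molecule, C6 and C8 from the other. As drawn, the whole reaction is `C/[N:5]=[N+:7](\C)[N-:2]C(=O)CC#N.Br[C:6]#[CH:8]>>C[N:5]1[N:7](C)[N:2](C(=O)CC#N)[C:6](Br)=[CH:8]1`. As drawn, from left to right, this step is a 1,3-dipolar cycloaddition of an azimine to an alkyne.

Let us read the left-hand side slowly. The three nitrogens form a chain. N5 carries a methyl group and a double bond to N7. N7 carries the second methyl group and the formal positive charge. N2 carries the formal negative charge and an acyl group: a carbonyl, then a methylene, then the cyano group. In the other molecule, C6 and C8 share a triple bond; C6 holds the bromine and C8 holds the hydrogen.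

Now the right-hand side. Two bonds form, N5-C8 and N2-C6. N5-N7 drops to a single bond. C6 and C8 stay joined by a double bond, and C6 keeps its bromine. The acyl group stays on N2, and the methyl groups stay on N5 and N7. The product is a five-membered ring, neutral at every atom as drawn.

That can all be read off the drawings. What stays open is the height of the pass and its place on the way, and for those we follow the path. What follows is electronic energy at B3LYP-D3(BJ)/def2-SVP in the gas phase wherever nothing else is named, with each barrier counted from the complex of the two partners, and the bond orders are of Wiberg's kind, in the IAO basis.

Look at the pairs N5 with C8 and N2 with C6: at 26% of the stretch of the path in which the bonds change the electronic energy at B3LYP-D3(BJ)/def2-SVP in the gas phase is 11.0 kcal/mol above the complex of the two partners, with N5-C8 at 2.24 Å (bond order 0.20), N2-C6 at 2.42 Å (0.14).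

Where does the transition state lie? The transition state comes at 39% of the stretch of the path in which the bonds change.

How high is it? The calculation finds a barrier in electronic energy above the complex of the two partners at B3LYP-D3(BJ)/def2-SVP in the gas phase that comes to 12.6 kcal/mol. Right beside it stands a barrier in electronic energy above the complex of the two partners at ωB97M-V/def2-TZVP//B3LYP-D3(BJ)/def2-SVP in the gas phase that comes to 16.8 kcal/mol.

How far have the two forming bonds come at that saddle point? The two forming bonds have made 29% of their change in bond order at the transition state, on average: by that measure (under 40% early, over 60% late) it is early; where it lies on the way, in per cent of the stretch, is another measure. The path has a single stage.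

Return to the same four atoms, N5, C8, N2 and C6: at 100% of the stretch of the path in which the bonds change the electronic energy at B3LYP-D3(BJ)/def2-SVP in the gas phase is 36.5 kcal/mol below the complex of the two partners, with N5-C8 at 1.45 Å (bond order 1.08), N2-C6 at 1.55 Å (0.91). Note that the point at 100% of that stretch is not the path's end: its energy stands 17.1 kcal/mol above the minimum at the product end of the path. For the step as drawn, the calculation gives a -53.6 kcal/mol reaction energy in electronic energy between the minima at the two ends of the path at B3LYP-D3(BJ)/def2-SVP in the gas phase.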